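Look at what sits on the reacting atoms, and keep the whole step in front of you as drawn: `CC(=O)[C:7]#[N+:9][O-:6].CCOC(=O)[C:4]#[CH:8]>>CCOC(=O)[c:4]1[o:6][n:9][c:7](C(C)=O)[cH:8]1`. The step drawn here, read from left to right, is a 1,3-dipolar cycloaddition of a nitrile oxide to an alkyne.

Start on the left. The nitrile oxide, `CC(=O)[C:7]#[N+:9][O-:6]`, has a chain of three reacting atoms: C7 is triple-bonded to N9, and N9 is singly bonded to O6. Where are the formal charges? N9 carries the positive charge and O6 the negative one. C7 carries an acetyl group, joined through its carbonyl carbon, with a methyl group beyond that carbon. N9 and O6 bear no other group.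

Now the alkyne, `[CH:8]#[C:4]C(=O)OCC`, with its triple bond C8-C4. What sits at its two ends? C4 carries an ethyl ester group, joined through the carbonyl carbon of the ester. C8 carries a hydrogen and nothing else.

Which atoms join? C7 bonds to C8, and O6 bonds to C4. The carbon with the acetyl group thus binds the carbon with the hydrogen, and the oxygen binds the carbon with the ester group. Two bonds form, C7-C8 and O6-C4. And what becomes of the two triple bonds? C7-N9 drops to a double bond, and C8-C4 drops to a double bond as well.

The product, `CCOC(=O)[c:4]1[cH:8][c:7](C(C)=O)[n:9][o:6]1`, has a new five-membered ring of C4, O6, N9, C7 and C8, with the ester group on C4, the acetyl group on C7 and the hydrogen on C8.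

Both barriers are electronic energies in the gas phase, counted from the separated molecules, on geometries from B3LYP-D3(BJ)/def2-SVP. At B3LYP/def2-SVP this step's barrier is 9.1 kcal/mol, at B3LYP-D3(BJ)/def2-SVP 3.9 kcal/mol: a move by -5.2 kcal/mol. That move has a median of -6.7 kcal/mol in its class (107 steps computed alike) and runs from -8.5 kcal/mol to -5.2 kcal/mol in eight of ten: this step lies at the upper edge of that span. A next step of this class computed alike: its barrier at B3LYP/def2-SVP plus the class's median, give or take 1.8 kcal/mol, is what to expect at B3LYP-D3(BJ)/def2-SVP: it held in eight of ten or more of these steps. For this step the sum is 2.4 kcal/mol and the barrier at B3LYP-D3(BJ)/def2-SVP 3.9 kcal/mol: 1.5 kcal/mol apart, within the allowance.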